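The reactant `C[c:2]1[n:7][o:3][c:4](=O)[nH:8]1` is a five-membered ring built from C2, N7, O3, C4 and N8. C2 carries a methyl group and stands between the two ring nitrogens N7 and N8. C4 carries an exocyclic carbonyl oxygen and is joined to the ring oxygen O3 on one side and to N8, which bears a hydrogen, on the other. N7 and O3 are bonded to each other. The products are `C[C-:2]=[N+:7]=[O:3]` and `O=[C:4]=[NH:8]`, so the ring is cut into a three-atom fragment C2, N7, O3, which keeps the methyl group, and a two-atom fragment C4, N8, which keeps the carbonyl oxygen and the hydrogen on nitrogen. Two ring bonds separate these fragments. N8-C2 breaks, and C4-O3 breaks. Within the two-atom fragment, N8-C4 rises to a double bond, and within the three-atom fragment, N7-O3 rises to a double bond in the drawing. As drawn, the three-atom product has a formal negative charge on C2 and a formal positive charge on N7, while the reactant is drawn free of formal charges. At the saddle point the reacting atoms form a ring of five atoms.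

Two bonds are given up and two separate molecules appear. How high is the barrier for such a cleavage, and where do the products stand in energy against the ring? How does the answer move when the level of theory is changed on the same set of optimised structures? An energy needs its convention stated beforehand: barriers are counted from the minimum at the reactant end of the path; unless something else is named they are given in electronic energy, in the gas phase, at B3LYP-D3(BJ)/def2-SVP. The calculation at the geometry's own level gives a 69.3 kcal/mol barrier in electronic energy above the minimum at the reactant end of the path at B3LYP-D3(BJ)/def2-SVP in the gas phase. For the two ends of the path it gives a reaction energy of 47.2 kcal/mol in electronic energy between the minima at the two ends of the path at B3LYP-D3(BJ)/def2-SVP in the gas phase.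

The nearest variation keeps functional and basis set and removes only the dispersion correction. The calculation then gives a 69.2 kcal/mol barrier in electronic energy above the minimum at the reactant end of the path at B3LYP/def2-SVP//B3LYP-D3(BJ)/def2-SVP in the gas phase, and at B3LYP-D3(BJ)/def2-SVP, in electronic energy, the D3(BJ) dispersion term moves the barrier, counted from the minimum at the reactant end of the path, by 0.0 kcal/mol, which counts as about the same. The reaction energy is treated in the same way, and the calculation gives a reaction energy of 45.2 kcal/mol in electronic energy between the minima at the two ends of the path at B3LYP/def2-SVP//B3LYP-D3(BJ)/def2-SVP in the gas phase.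

Next come two other functionals, each with the triple-zeta basis set. With the first of them the calculation gives a 76.2 kcal/mol barrier in electronic energy above the minimum at the reactant end of the path at M06-2X/def2-TZVP//B3LYP-D3(BJ)/def2-SVP in the gas phase. Against the geometry's own level, going from B3LYP-D3(BJ)/def2-SVP to M06-2X/def2-TZVP//B3LYP-D3(BJ)/def2-SVP, in electronic energy in the gas phase, raises the barrier, counted from the minimum at the reactant end of the path, by 6.9 kcal/mol. For the products it gives a reaction energy of 49.3 kcal/mol in electronic energy between the minima at the two ends of the path at M06-2X/def2-TZVP//B3LYP-D3(BJ)/def2-SVP in the gas phase. With the second functional the calculation gives a 76.1 kcal/mol barrier in electronic energy above the minimum at the reactant end of the path at ωB97M-V/def2-TZVP//B3LYP-D3(BJ)/def2-SVP in the gas phase. For the products it gives a reaction energy of 52.6 kcal/mol in electronic energy between the minima at the two ends of the path at ωB97M-V/def2-TZVP//B3LYP-D3(BJ)/def2-SVP in the gas phase. As for the barrier, going from B3LYP-D3(BJ)/def2-SVP to ωB97M-V/def2-TZVP//B3LYP-D3(BJ)/def2-SVP, in electronic energy in the gas phase, raises the barrier, counted from the minimum at the reactant end of the path, by 6.8 kcal/mol.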